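Straight off the drawing, `Cl[C@H:5]1[CH:1]=[CH:7][CH2:4]1>>Cl/[CH:5]=[CH:1]\[CH:7]=[CH2:4]`, the one substituent in play is a chlorine, and it sits on C5, a reacting atom. As drawn, from left to right, this step is an electrocyclic ring opening of a cyclobutene.

The reactant is a cyclobutene, with a four-membered all-carbon ring. Going round it: C5, C1, C7, C4, and back to C5. C1 and C7 are the two alkene carbons, each carrying one hydrogen. C4 is a methylene carbon with two hydrogens. C5 carries the chlorine and one hydrogen, and it is the one stereocentre of the molecule, drawn with a defined configuration. C5 is bonded to C1 on one side and to C4 on the other, placing the chlorine on the ring carbon between the alkene and the methylene carbon. Each side of the arrow has four carbons, five hydrogens and one chlorine; nothing enters or leaves.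

One ring bond is lost: C5-C4 breaks, the link between the chlorine-bearing carbon and the methylene carbon. C5-C1 rises to a double bond, C7-C4 rises to a double bond, and C1-C7 drops to a single bond. The bond from C5 to chlorine stays as drawn.

New in the product, `[CH2:4]=[CH:7]/[CH:1]=[CH:5]\Cl`, is an open chain with two carbon-carbon double bonds. C5 is now an alkene carbon at one end, bearing the chlorine and one hydrogen, C4 is a terminal methylene at the other end, and the chlorine and C7 are drawn cis across C5-C1.

Counted from the reactant at its lowest located minimum: electronic energies, gas phase, geometries from B3LYP-D3(BJ)/def2-SVP throughout. From B3LYP/def2-SVP to B3LYP-D3(BJ)/def2-SVP this step's barrier goes from 44.9 kcal/mol to 44.3 kcal/mol: by -0.6 kcal/mol. Of its class 208 steps are computed alike: for them that move has a median of -0.7 kcal/mol, and eight of ten lie between -1.0 kcal/mol and +0.1 kcal/mol: this step lies inside that span. For a next step of this class computed alike: add the class's median to the barrier at B3LYP/def2-SVP and allow for 0.8 kcal/mol: so near the sum came to the barrier at B3LYP-D3(BJ)/def2-SVP in eight of ten or more of these steps. Tried on this step: 44.2 kcal/mol expected, 44.3 kcal/mol found at B3LYP-D3(BJ)/def2-SVP: off by 0.1 kcal/mol, inside the allowance.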